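Which bonds have to be made and which broken in `C[C:1]#[N+:4][S-:8].FC(F)(F)Oc1ccc([C:2]#[N:7])cc1>>C[c:1]1[n:4][s:8][c:2](-c2ccc(OC(F)(F)F)cc2)[n:7]1`? The step drawn here, read from left to right, is a 1,3-dipolar cycloaddition of a nitrile sulfide to a nitrile. You have two new bonds to make, C1-N7 and S8-C2. And what has to break? Look for a pair of labelled atoms that is bonded on the left and apart on the right: you find none.

Now take the molecules one at a time. What is `C[C:1]#[N+:4][S-:8]`? It is the nitrile sulfide: C1 is triple-bonded to N4, and N4 is bonded to S8. N4 bears a formal plus charge and S8 a formal minus charge. And its partner, `[N:7]#[C:2]c1ccc(OC(F)(F)F)cc1`? That is a benzene ring bearing a cyano group, with C2 triple-bonded to N7, and a trifluoromethoxy group para to the cyano group.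

On the right you have one molecule, `C[c:1]1[n:4][s:8][c:2](-c2ccc(OC(F)(F)F)cc2)[n:7]1`, and it carries no formal charges. It holds a five-membered ring. Walk round it and you meet C1, N4, S8, C2 and N7, and N7 closes back onto C1. What has become of the two triple bonds? C1-N4 and N7-C2, each triple on the left, are each a ring bond on the right. And what do you see at the atoms that join? C1 bears a methyl group, C2 bears the benzene ring, and S8 and N7 each carry only their ring bonds.

The two levels differ in how the energy is computed, not in the structures: the geometries are those of B3LYP-D3(BJ)/def2-SVP; the energies are electronic, in the gas phase; by reaction energy is meant the difference between the separate, relaxed molecules of the two sides. From M06-2X/def2-TZVP to ωB97M-V/def2-TZVP this step's reaction energy goes from -52.5 kcal/mol to -57.7 kcal/mol: a shift of -5.2 kcal/mol. Within the class, over 61 counted steps, the median shift is -5.0 kcal/mol, with eight of ten between -5.6 kcal/mol and -4.2 kcal/mol; among those counted, this step lies inside that span. Given a further step of the class, take 5.0 kcal/mol off the value at M06-2X/def2-TZVP, and the result estimates that step's reaction energy at ωB97M-V/def2-TZVP, give or take 0.8 kcal/mol, that span's farthest reach from its median; the margin is on the shift between the two levels alone, not on how accurate either level is. For this step the rule yields -52.5 kcal/mol less 5.0 kcal/mol, that is -57.5 kcal/mol, where ωB97M-V/def2-TZVP gives -57.7 kcal/mol, a gap of 0.2 kcal/mol, inside the margin.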